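Look at the reactant `[CH2:7]=[CH:3][CH2:4][O:8][C:2](=[CH2:1])F` and read the groups off it. C2 bears a fluorine atom, a double bond to the methylene end C1 and a single bond to O8. O8 is tied through the methylene carbon C4 to an allyl group, in which C3 is doubly bonded to the methylene end C7. Now the product `[CH2:4]=[CH:3][CH2:7][CH2:1][C:2](=[O:8])F`: the fluorine still sits on C2, but C2 has become a carbonyl carbon. What must happen in between? C1-C7 forms and O8-C4 breaks. C2-O8 rises to a double bond, and so does C4-C3. C1-C2 drops to a single bond, and so does C3-C7. The six reacting atoms form a ring at the transition state, and its shape is a chair.

What would you expect with nothing but these structures in hand? The forecaster reasoned that the fluorine next to the new carbonyl group would stabilise the product. It thought that part of this stabilisation should be felt at the transition state, so the barrier was expected to come down from that of the parent ether. The forecaster judged the bond from oxygen to the allyl carbon to be the weaker and more polarisable one, and it expected the stretching of that bond to run ahead of the carbon-carbon bond formation. With breaking and making both partly advanced, the transition state should sit in the middle of the path. The forecaster pictured one continuous event through one transition state, and no intermediate was expected.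

Now walk the path with me. Two conventions come with us: the level is B3LYP-D3(BJ)/def2-SVP in the gas phase and the energies are given in electronic energy, unless something else is named; a barrier is counted from the minimum at the reactant end of the path; and bond orders are Wiberg bond orders in the IAO basis.

Stop on the way up and look at the two ends of the ring, the oxygen side and the carbon side: at 26% of the stretch of the path in which the bonds change the electronic energy at B3LYP-D3(BJ)/def2-SVP in the gas phase is 16.1 kcal/mol above the minimum at the reactant end of the path, with C1-C7 at 2.56 Å (bond order 0.16), O8-C4 at 1.76 Å (0.60). Which of the two bonds is the one to watch? On the sequence, the blind forecast that O8-C4 would change before C1-C7 along the path holds: along the path O8-C4 changes before C1-C7.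

How high is the top? The calculation gives a barrier of 17.4 kcal/mol in electronic energy above the minimum at the reactant end of the path at B3LYP-D3(BJ)/def2-SVP in the gas phase. Beside it, on the same geometry, stands a barrier of 21.9 kcal/mol in electronic energy above the minimum at the reactant end of the path at ωB97M-V/def2-TZVP//B3LYP-D3(BJ)/def2-SVP in the gas phase. As for the height, the blind forecast of 24.0 kcal/mol for the barrier in electronic energy above the minimum at the reactant end of the path at B3LYP-D3(BJ)/def2-SVP in the gas phase came out 6.6 kcal/mol too high.

Where on the path does that top lie? On its position, the blind forecast that the transition state would be central does not hold: judged by how far the bond changes have come, the transition state is early.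

Is there a second event hidden beyond the top? On the shape of the path, the forecast that the path would run in one stage holds: the path has a single stage.

Go on to the product end and look once again at the same two pairs of atoms, where the carbon chain is joined and the oxygen belongs to the carbonyl group: at 98% of the stretch of the path in which the bonds change the electronic energy at B3LYP-D3(BJ)/def2-SVP in the gas phase is -19.3 kcal/mol above the minimum at the reactant end of the path, with C1-C7 at 1.65 Å (bond order 0.91), O8-C4 at 2.44 Å (0.03).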